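I begin with the drawing: `COC(=O)C[S@:4]([S:7][CH2:5]C)=[O:9]>>C[CH:5]=[S:7].COC(=O)C[S:4][OH:9]`. H5-O9 has to form. H5-C5 has to break, and S7-S4 has to break too. C5-S7 rises to a double bond, and S4-O9 drops to a single bond. H5 travels from C5 to O9. S7 leaves S4 and stays on C5 in the thiocarbonyl fragment. O9 stays on S4 and carries H5 in the sulfenic acid. One reactant goes in, and two products come out. The reacting atoms H5, C5, S7, S4 and O9 form a ring of five atoms at the transition state. As drawn, from left to right, this step is a syn elimination of a thiosulfinate over five centres, giving a thiocarbonyl compound and a sulfenic acid.

I now have one saddle point and many possible numbers for it. What do I call the barrier? Which kind of energy do I quote? Where does the number stand when the level changes? And where when the medium changes? I settle the convention now. Here the level is ωB97M-V/def2-TZVP//B3LYP-D3(BJ)/def2-SVP in the gas phase, energies are told in electronic energy and a barrier is measured from the reactant at its lowest located minimum, save where something else is named. With that fixed, I place the saddle point: the step faces a barrier of 29.9 kcal/mol above the reactant at its lowest located minimum, in electronic energy at ωB97M-V/def2-TZVP//B3LYP-D3(BJ)/def2-SVP in the gas phase.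

I take the kinds of energy in turn. Zero-point energy goes in next, and I write down a barrier of 26.4 kcal/mol above the reactant at its lowest located minimum, in electronic energy with zero-point energy at ωB97M-V/def2-TZVP//B3LYP-D3(BJ)/def2-SVP in the gas phase. Enthalpy is the next kind. The enthalpy of activation is the heat taken up at constant pressure in going from the reactant to the saddle point. For this step I note a barrier of 26.1 kcal/mol above the reactant at its lowest located minimum, in enthalpy at ωB97M-V/def2-TZVP//B3LYP-D3(BJ)/def2-SVP in the gas phase. Free energy comes next, and I note a barrier of 26.7 kcal/mol above the reactant at its lowest located minimum, in free energy (harmonic, 1 atm) at ωB97M-V/def2-TZVP//B3LYP-D3(BJ)/def2-SVP in the gas phase. Now I change the treatment of the low modes and keep the standard state. That step brings a barrier of 26.6 kcal/mol above the reactant at its lowest located minimum, in free energy (low modes after Grimme, 1 atm) at ωB97M-V/def2-TZVP//B3LYP-D3(BJ)/def2-SVP in the gas phase. Then I change the standard state. That move brings a barrier of 26.6 kcal/mol above the reactant at its lowest located minimum, in free energy (low modes after Grimme, 1 M) at ωB97M-V/def2-TZVP//B3LYP-D3(BJ)/def2-SVP in the gas phase.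

Now I keep the geometries and change the level. The barrier in electronic energy above the reactant at its lowest located minimum in the gas phase, always with the saddle point and the minima on both sides as optimised at B3LYP-D3(BJ)/def2-SVP, comes to 17.0 kcal/mol at B3LYP-D3(BJ)/def2-SVP, 21.7 kcal/mol at B3LYP/6-31G(d), 21.8 kcal/mol at B3LYP-D3(BJ)/6-31G(d), 23.4 kcal/mol at M06-2X/6-31G(d) and 29.9 kcal/mol at ωB97M-V/def2-TZVP. Next I set one change against the level of the geometry. In electronic energy in the gas phase, the change from B3LYP-D3(BJ)/def2-SVP to M06-2X/6-31G(d)//B3LYP-D3(BJ)/def2-SVP raises the barrier, counted from the reactant at its lowest located minimum, by 6.4 kcal/mol.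

Last I change the medium. Going from the gas phase to a conductor-like polarizable continuum model of acetonitrile at B3LYP-D3(BJ)/def2-SVP, in electronic energy, raises the barrier, counted from the reactant at its lowest located minimum, by 1.6 kcal/mol. Now I turn to the other solvent. Going from the gas phase to a conductor-like polarizable continuum model of toluene at B3LYP-D3(BJ)/def2-SVP, in electronic energy, moves the barrier, counted from the reactant at its lowest located minimum, by 0.9 kcal/mol: the two values count as about the same.

Where does the step lead? The step shows a 14.1 kcal/mol reaction energy between the minima at the two ends of the path, in electronic energy at ωB97M-V/def2-TZVP//B3LYP-D3(BJ)/def2-SVP in the gas phase. The path shows a 5.5 kcal/mol reaction energy between the minima at the two ends of the path, in electronic energy at B3LYP-D3(BJ)/def2-SVP in the gas phase.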